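`C/[CH:7]=[N:4]/[CH:9](N)[CH:8]=O`

A ring of four reacting atoms, C7, N4, C9 and C8, stands at the saddle point of the step `C/[CH:7]=[N:4]/[CH:9](N)[CH:8]=O>>C[CH:7](/[N:4]=[CH:9]\N)[CH:8]=O`. In this step, as in every member of its class, a carbon-carbon bond forms, a carbon-carbon bond breaks, a carbon-nitrogen single bond becomes a double bond and a carbon-nitrogen double bond becomes a single bond; the members are steps that start from one molecule, all from two public data sets and recomputed here. Membership goes by the changing bonds and by which of them share an atom, not by what else the molecule bears; the largest member has 10 non-hydrogen atoms. The reactant is an open-chain imine. Its double bond joins C7 to N4; C7 also bears a methyl group and a hydrogen, and N4 is joined to C9 by a single bond. C9 is a saturated carbon with three further substituents: an amino group, a hydrogen and C8. C8 is the carbon of a formyl group, double-bonded to oxygen and bearing a hydrogen. The formyl carbon changes its partner: C9-C8 breaks, and C8-C7 forms. Between the two carbons that exchange it, C7-N4 drops to a single bond and C9-N4 rises to a double bond. The product is a formamidine with a new carbon-carbon bond at C7 and a new double bond between N4 and C9. C7 now bears the methyl group, a hydrogen, the formyl group and N4, four different substituents on a saturated carbon. C9 now bears the amino group and a hydrogen beside its double bond to N4. The two barriers told here count from the minimum at the reactant end of the path; in this class one molecule passes through the saddle point; all at B3LYP-D3(BJ)/def2-SVP in the gas phase, the geometries and harmonic frequencies too. No vibration is ever at rest; what all of them keep at absolute zero is the zero-point energy, and its change enters the barrier. This step's barrier is 64.3 kcal/mol in electronic energy and 62.4 kcal/mol with zero-point energy: a correction of -1.9 kcal/mol. Among 139 steps of this class the correction runs from -3.7 kcal/mol to -1.7 kcal/mol in four cases of five, with -2.6 kcal/mol as its median; the step told here lies inside that range. For a further step of the class: its electronic barrier less 2.6 kcal/mol, margin 1.1 kcal/mol: enough in at least four of five counted steps. Checked on this step itself: 61.7 kcal/mol from the rule, 62.4 kcal/mol from the calculation, a distance of 0.7 kcal/mol, inside the margin.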